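`COC(=O)[C:9]1=[CH:4][C@@H:2]2[C@@H](OC)C[C@H:1]1[O:8][C:7]2=O`

Which bonds have to be broken and made, among C2-C7, C1-O8, C2-C4, C9-C1, O8-C7 and C4-C9, as you read across `COC(=O)[C:9]1=[CH:4][C@@H:2]2[C@@H](OC)C[C@H:1]1[O:8][C:7]2=O>>COC(=O)[C:9]1=[CH:1]C[C@H](OC)[CH:2]=[CH:4]1.O=[C:7]=[O:8]`? The step drawn here, read from left to right, is a retro-Diels-Alder loss of carbon dioxide from the bicyclic adduct of a 2-pyrone and an alkene. Start with the reactant, `COC(=O)[C:9]1=[CH:4][C@H:2]2[C:7](=O)[O:8][C@@H:1]1C[C@@H]2OC`. What is its skeleton? A six-membered carbon ring runs from C9 to C4 and C2, on to the carbon with the methoxy group, on to a methylene carbon, then to C1 and back to C9. C1 and C2 are the bridgeheads, and O8 and C7 span them as a bridge of two atoms. C7 also bears a carbonyl oxygen. Where is the double bond of the ring? It lies between C9 and C4, and C9 bears the ester group. What sits at the two bridgeheads? C1 bears one hydrogen, the methylene carbon, C9 and O8, while C2 bears one hydrogen, the methoxy carbon, C4 and C7. Which bonds break? C2-C7 breaks and C1-O8 breaks, and these are the two links from the bridge to the ring. Does any pair of separate atoms become bonded? None does. O8 and C7 leave as `O=[C:7]=[O:8]`, and O8-C7 rises to a double bond. In the ring, C4-C9 drops to a single bond, while C2-C4 and C9-C1 each rise to a double bond. The new ring, `COC(=O)[C:9]1=[CH:1]C[C@H](OC)[CH:2]=[CH:4]1`, carries no bridge, and C1 and C2 each bear one hydrogen and two ring neighbours. Barriers from the reactant at its lowest located minimum, in electronic energy, in the gas phase, on geometries optimised at B3LYP-D3(BJ)/def2-SVP. This step's barrier is 38.4 kcal/mol at M06-2X/def2-TZVP and 38.1 kcal/mol at ωB97M-V/def2-TZVP: it moves by -0.3 kcal/mol. Eight of ten of the 244 steps of its class computed alike show a move between -0.7 kcal/mol and -0.2 kcal/mol, with a median of -0.5 kcal/mol: this step lies inside that span. For a next step of this class computed alike, add the class's median to its barrier at M06-2X/def2-TZVP and allow 0.3 kcal/mol either way for the barrier at ωB97M-V/def2-TZVP: eight of ten or more of the counted steps lay inside. This step's own barriers, 38.4 kcal/mol at M06-2X/def2-TZVP and 38.1 kcal/mol at ωB97M-V/def2-TZVP, differ by 0.3 kcal/mol; with the median added the sum reads 37.9 kcal/mol and misses by 0.2 kcal/mol: within the allowance. This step is itself among the 244 steps counted.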